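Both paths start from one and the same molecule, `CC(=O)c1ccc([C@@H:4]2[CH:6]=[CH:5][CH2:7][S:1]2(=O)=O)cc1`, and both end with the loss of `O=[S:1]=O`. The starting structure is a five-membered ring that holds one sulfur atom bearing two oxygen atoms, four carbon atoms and one carbon-carbon double bond. In the labelled drawing S1 is bonded to the ring carbons C4 and C7, C4 is bonded to C6, C7 is bonded to C5, and the double bond joins C5 and C6. C4 also carries a hydrogen atom and a benzene ring, and that ring has an acetyl group at the position across from its point of attachment. C7 is a methylene group.

The same list of bonds changes on both paths. C4-S1 breaks and C7-S1 breaks. C4-C6 rises to a double bond, C5-C7 rises to a double bond, and C6-C5 drops to a single bond. S1 leaves with its two oxygen atoms as a free molecule, and the ring opens to a chain running from C4 through C6 and C5 to C7. The chain has its two double bonds at C4-C6 and C5-C7, with C6-C5 between them. The benzene ring and the acetyl group have no bond on this list.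

The fork lies in the product diene alone. For the Z-alkene path the whole change is `CC(=O)c1ccc([C@@H:4]2[CH:6]=[CH:5][CH2:7][S:1]2(=O)=O)cc1>>CC(=O)c1ccc(/[CH:4]=[CH:6]\[CH:5]=[CH2:7])cc1.O=[S:1]=O`, and for the E-alkene path it is `CC(=O)c1ccc([C@@H:4]2[CH:6]=[CH:5][CH2:7][S:1]2(=O)=O)cc1>>CC(=O)c1ccc(/[CH:4]=[CH:6]/[CH:5]=[CH2:7])cc1.O=[S:1]=O`. The Z-alkene has the benzene ring on C4 and the atom C5 on C6 on the same side of C4-C6. The E-alkene has these two on opposite sides.

Several questions are open. How high is the barrier on each path, and how large is the gap between the two? How far have the two carbon-sulfur bonds come at each transition state, and do the paths differ there? Does the charge on S1 tell the two transition states apart? How do the two products compare in energy?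

On the heights of the two paths, barriers are counted from the reactant at its lowest located minimum; unless something else is named they are given in electronic energy, in the gas phase, at ωB97M-V/def2-TZVP//B3LYP-D3(BJ)/def2-SVP. Set side by side in the calculation, from the Z-alkene path to the E-alkene path the barrier in electronic energy above the reactant at its lowest located minimum at ωB97M-V/def2-TZVP//B3LYP-D3(BJ)/def2-SVP in the gas phase goes down by 4.9 kcal/mol, from 34.3 kcal/mol to 29.4 kcal/mol. With both barriers in hand, the E-alkene path is favoured over the Z-alkene path, of the paths computed.

What sets the two saddle points apart? The next thing to inspect is how far the bond changes have gone at each of them. Charges are IAO charges and bond orders are Wiberg bond orders in the IAO basis, at B3LYP-D3(BJ)/def2-SVP. As for the position along the reaction coordinate, the transition state is central in both paths. For the two breaking bonds and the two carbon atoms that lose S1, the two paths are about the same in the share of its change in bond order that C4-S1 has made, the share of its change in bond order that C7-S1 has made, the charge on C4 and the charge on C7, all at the transition state.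

S1 is the atom that departs, and its charge can be read at both saddle points. The calculation places 1.50 e on S1 at the Z-alkene transition state, next to 1.52 e on S1 at the E-alkene transition state.

Beyond the saddle points the diene and `O=S=O` stand apart as separate molecules. In the calculation the reaction energy in electronic energy between the separate, relaxed molecules of the two sides at ωB97M-V/def2-TZVP//B3LYP-D3(BJ)/def2-SVP in the gas phase on the Z-alkene path, 15.8 kcal/mol, is higher than that on the E-alkene path, 13.3 kcal/mol.

A second pair of barriers comes from the method that supplied the geometries, and there the barrier in electronic energy above the reactant at its lowest located minimum at B3LYP-D3(BJ)/def2-SVP in the gas phase on the Z-alkene path, 18.9 kcal/mol, is higher than that on the E-alkene path, 15.7 kcal/mol.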